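`C[C:10](C)=[CH:7][N+](=O)[O-].Fc1c(F)c(F)c([C:2](=[O:4])[O:8][OH:9])c(F)c1F>>C[C:10]1(C)[C@@H:7]([N+](=O)[O-])[O:9]1.Fc1c(F)c(F)c([C:2]([OH:4])=[O:8])c(F)c1F`

`C[C:10](C)=[CH:7][N+](=O)[O-].CC(C)[C:2](=[O:4])[O:8][OH:9]>>C[C:10]1(C)[C@@H:7]([N+](=O)[O-])[O:9]1.CC(C)[C:2]([OH:4])=[O:8]`

Taken from left to right as drawn, the one reaction is an epoxidation of an alkene by a peracid (the Prilezhaev reaction) and so is the other.

The pentafluorophenyl member and the isopropyl member have the same alkene on the left-hand side: C10 carries two methyl groups, C7 carries a hydrogen and the nitro group, and a double bond joins the two carbons. Beside it stands a peracid in each member, with C2 double-bonded to O4 and single-bonded to O8, O8 joined to O9, and H9 on O9. The right-hand side of each reaction holds an epoxide and a carboxylic acid. The epoxide is a three-membered ring of C10, C7 and O9. The acid has the former H9 on O4, and O8 is its carbonyl oxygen.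

The bond changes are the same in both members. Three bonds are new on the right-hand side: C10-O9, C7-O9 and H9-O4. Two are gone: O9-H9 and O9-O8. C10-C7 drops to a single bond, C2-O4 drops to a single bond, and O8-C2 rises to a double bond.

The one group that is changed sits on C2: a pentafluorophenyl ring in the pentafluorophenyl member, an isopropyl group in the isopropyl member. C2 is an atom whose bonds change, so the group stands next to one. On the left-hand side, C2 and O8 lie between the group and O9. On the right-hand side, the group sits on C2 of the acid, apart from the epoxide ring.

The same structures, those optimised at B3LYP-D3(BJ)/def2-SVP, are used at both levels; either member's reaction energy is a difference between the separate, relaxed molecules of the two sides: right-hand side less left-hand side; neither the kind of energy nor the medium changes: each number is an electronic reaction energy in the gas phase; two reaction energies within 1.0 kcal/mol of each other are too close to call; otherwise the more negative one is named as the lower.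

For the reaction energy at B3LYP-D3(BJ)/def2-SVP the calculation returns -50.8 kcal/mol for the pentafluorophenyl member and -49.0 kcal/mol for the isopropyl member; the two differ by 1.8 kcal/mol, with the pentafluorophenyl member the lower.

At ωB97M-V/def2-TZVP the reaction energy of the pentafluorophenyl member is -53.1 kcal/mol and that of the isopropyl member -51.3 kcal/mol: the pentafluorophenyl member is lower in reaction energy by 1.8 kcal/mol.

The isopropyl member's reaction energy less the pentafluorophenyl member's equals the energy of an exchange on paper, in which the isopropyl member's reaction runs forwards and the pentafluorophenyl member's backwards.

The shifts from B3LYP-D3(BJ)/def2-SVP to ωB97M-V/def2-TZVP are -2.3 kcal/mol (the pentafluorophenyl member) and -2.3 kcal/mol (the isopropyl member): the difference stays at +1.8 kcal/mol, the same to the tenth.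

Within the class (570 counted pairs from 412 reactions), a reaction energy shifts by 1.8 kcal/mol in the median, a difference by 0.2 kcal/mol (sizes only); eight in ten differences change by 0.5 kcal/mol at most; of 314 pairs with a lower member at B3LYP-D3(BJ)/def2-SVP, that member is still the lower at ωB97M-V/def2-TZVP in 289, the other one in none, and the call is too close in 25; this pair is part of that count.

For a pair of the class that was not counted, take the difference at ωB97M-V/def2-TZVP to be its value at B3LYP-D3(BJ)/def2-SVP: within 0.5 kcal/mol of that value eight times out of ten; in 289 of the 314 ranked pairs the lower member stays the same; for a single reaction energy the median shift is 1.8 kcal/mol, two times the difference's 0.2 kcal/mol or more; the accuracy of either level is not what these counts test.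

The rule holds exactly here: the difference is the same to the tenth at both settings; the pentafluorophenyl member stays the lower member, at B3LYP-D3(BJ)/def2-SVP and at ωB97M-V/def2-TZVP.

How often such an estimate holds was counted on some computed cases of the class; for further cases it may hold less often.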